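Bonds to make and break in `N#C[C-:4]([N+:7](C1CC1)=[CH2:8])[C:6](C#N)=[O:3]>>N#C[C:4]1=[C:6](C#N)[O:3][CH2:8][N:7]1C1CC1`: C8-O3 is the one new bond, and nothing drawn breaks outright. Also in the drawing, N7-C8 drops to a single bond, C6-O3 drops to a single bond, and C4-C6 rises to a double bond.

As drawn, from left to right, this step is a ring closure of an acyl azomethine ylide to a 4-oxazoline.

Reading the left side atom by atom: C4 carries the negative formal charge and a cyano group, and it is bonded to N7 and C6. N7 carries the positive formal charge and the cyclopropyl group, and it is double-bonded to C8, a methylene end. C6 carries the second cyano group and is double-bonded to O3. So the chain runs O3, C6, C4, N7, C8, and joining its two ends closes a ring. The product ring has five members, and both formal charges are gone from the right side. The cyano groups and the cyclopropyl group stay attached where they were.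

Note for later: the saddle point and the minima on both sides were optimised at B3LYP-D3(BJ)/def2-SVP, and every other level below is a single point on those structures. Open questions: how high is the saddle point over the ylide, how far does that number differ from level to level, and what reaction energy does each level give?

Convention for these notes: unless something else is named, an energy here is an electronic energy at B3LYP-D3(BJ)/def2-SVP in the gas phase and a barrier is counted from the reactant at its lowest located minimum.

Start at the geometry's own level, where the ring closure has a barrier of 11.1 kcal/mol in electronic energy above the reactant at its lowest located minimum at B3LYP-D3(BJ)/def2-SVP in the gas phase. Keeping the basis set of that level, the first single point has a barrier of 11.4 kcal/mol in electronic energy above the reactant at its lowest located minimum at B3LYP/def2-SVP//B3LYP-D3(BJ)/def2-SVP in the gas phase. Changing the basis set brings a barrier of 10.6 kcal/mol in electronic energy above the reactant at its lowest located minimum at B3LYP/6-31G(d)//B3LYP-D3(BJ)/def2-SVP in the gas phase. The second functional in my list, on the geometry's basis set, comes out with a barrier of 9.9 kcal/mol in electronic energy above the reactant at its lowest located minimum at PBE0-D3(BJ)/def2-SVP//B3LYP-D3(BJ)/def2-SVP in the gas phase. A third functional, on another basis set, has a barrier of 12.0 kcal/mol in electronic energy above the reactant at its lowest located minimum at M06-2X/6-311+G(d,p)//B3LYP-D3(BJ)/def2-SVP in the gas phase. The fourth, again on another basis set, has a barrier of 9.4 kcal/mol in electronic energy above the reactant at its lowest located minimum at ωB97M-V/def2-TZVP//B3LYP-D3(BJ)/def2-SVP in the gas phase.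

Now the other end of the path, the closed ring `N#CC1=C(C#N)N(C2CC2)CO1`, in the same order of levels. The geometry's own level has a -4.9 kcal/mol reaction energy in electronic energy between the reactant and the product, each at its lowest located minimum at B3LYP-D3(BJ)/def2-SVP in the gas phase. The next two entries are a -6.2 kcal/mol reaction energy in electronic energy between the reactant and the product, each at its lowest located minimum at B3LYP/def2-SVP//B3LYP-D3(BJ)/def2-SVP in the gas phase and a -6.5 kcal/mol reaction energy in electronic energy between the reactant and the product, each at its lowest located minimum at B3LYP/6-31G(d)//B3LYP-D3(BJ)/def2-SVP in the gas phase. The second functional brings a -9.1 kcal/mol reaction energy in electronic energy between the reactant and the product, each at its lowest located minimum at PBE0-D3(BJ)/def2-SVP//B3LYP-D3(BJ)/def2-SVP in the gas phase. The remaining two entries are a -7.6 kcal/mol reaction energy in electronic energy between the reactant and the product, each at its lowest located minimum at M06-2X/6-311+G(d,p)//B3LYP-D3(BJ)/def2-SVP in the gas phase and a -8.9 kcal/mol reaction energy in electronic energy between the reactant and the product, each at its lowest located minimum at ωB97M-V/def2-TZVP//B3LYP-D3(BJ)/def2-SVP in the gas phase.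

Back to the barrier, for the shifts against the geometry's own level, taken level by level in that same order. For the first single point, from B3LYP-D3(BJ)/def2-SVP to B3LYP/def2-SVP//B3LYP-D3(BJ)/def2-SVP the barrier, counted from the reactant at its lowest located minimum, moves by 0.3 kcal/mol: the two values count as about the same; both barriers are in electronic energy in the gas phase. With the basis set changed, from B3LYP-D3(BJ)/def2-SVP to B3LYP/6-31G(d)//B3LYP-D3(BJ)/def2-SVP the barrier, counted from the reactant at its lowest located minimum, moves by 0.5 kcal/mol: the two values count as about the same (this shift includes the effect of dropping the dispersion correction); both barriers are in electronic energy in the gas phase. Turning to the second functional, from B3LYP-D3(BJ)/def2-SVP to PBE0-D3(BJ)/def2-SVP//B3LYP-D3(BJ)/def2-SVP the barrier, counted from the reactant at its lowest located minimum, falls by 1.2 kcal/mol; both barriers are in electronic energy in the gas phase. For the third, from B3LYP-D3(BJ)/def2-SVP to M06-2X/6-311+G(d,p)//B3LYP-D3(BJ)/def2-SVP the barrier, counted from the reactant at its lowest located minimum, moves by 0.9 kcal/mol: the two values count as about the same; both barriers are in electronic energy in the gas phase. And for the fourth, from B3LYP-D3(BJ)/def2-SVP to ωB97M-V/def2-TZVP//B3LYP-D3(BJ)/def2-SVP the barrier, counted from the reactant at its lowest located minimum, falls by 1.7 kcal/mol; both barriers are in electronic energy in the gas phase.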